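`C[C:2]1(CO)[NH:1][NH:8]1`

The ring in which the bonds change has three members: the carbon C2 and the two nitrogens N1 and N8. In the reactant `C[C:2]1(CO)[NH:1][NH:8]1` each of the three is joined to the other two by a single bond. C2 also carries a methyl group and a hydroxymethyl group, and each nitrogen carries one hydrogen.

What must happen to reach the product `[H]/[N:8]=[NH+:1]\[C-:2](C)CO`? As drawn, the ring is open there. C2-N8 breaks. C2 stays attached to N1 and is drawn with a negative formal charge, while N1 is drawn with a positive one. N1-N8 rises to a double bond. The methyl group, the hydroxymethyl group and the hydrogens on the nitrogens stay where they were. The whole change reads `C[C:2]1(CO)[NH:1][NH:8]1>>[H]/[N:8]=[NH+:1]\[C-:2](C)CO`.

That leaves several things open. How long is C2-N8 at the points along the way, and what is left of it there? Where on the way does the transition state lie? How high is the barrier? Does the path pass through one stage or through several?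

Two conventions are needed to follow the path. On bonding, by bond order is meant the Wiberg bond order in the IAO basis. On energies, barriers are counted from the minimum at the reactant end of the path; unless something else is named they are given in electronic energy, in the gas phase, at B3LYP-D3(BJ)/def2-SVP.

The place to begin is the reactant end, and the thing to look at is the distance between C2 and N8, the two ring atoms that will part. In the calculation, 1% into the stretch of the path in which the bonds change, the electronic energy at B3LYP-D3(BJ)/def2-SVP in the gas phase stands at 8.2 kcal/mol above the minimum at the reactant end of the path; C2-N8 is 1.55 Å long (bond order 0.93).

How is the way from there divided up? The computed answer is that the path has a single stage.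

How far along is the opening bond at the middle of its own change? Followed through its bond order, C2-N8 reaches half of its change at 61% of the stretch of the path in which the bonds change.

Where does the top of the path lie? According to the calculation, the transition state lies at 88% of that stretch. As a verdict on its position, judged by how far the bond changes have come, the transition state is late.

How high is that top? The opening of the ring has a barrier in electronic energy above the minimum at the reactant end of the path at B3LYP-D3(BJ)/def2-SVP in the gas phase that comes to 36.2 kcal/mol. A single-point energy on the same geometries yields a barrier in electronic energy above the minimum at the reactant end of the path at ωB97M-V/def2-TZVP//B3LYP-D3(BJ)/def2-SVP in the gas phase that comes to 41.4 kcal/mol.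

What does the molecule look like just beyond the saddle point, toward the open product? The separation of C2 and N8 is again the quantity to watch, along with what remains of the bond between them: 96% into the stretch of the path in which the bonds change, the electronic energy at B3LYP-D3(BJ)/def2-SVP in the gas phase stands at 36.0 kcal/mol above the minimum at the reactant end of the path; C2-N8 is 2.09 Å long (bond order 0.45).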